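`C[N:5]=[N+:4]=[N-:3].C1COC(C[C:2]#[CH:7])O1`

The ring of atoms in which the bonds change has five members, N3, N4 and N5 from one molecule and C2 and C7 from the other, in the reaction `C[N:5]=[N+:4]=[N-:3].C1COC(C[C:2]#[CH:7])O1>>C[n:5]1[n:4][n:3][cH:7][c:2]1CC1OCCO1`. The nitrogen chain belongs to methyl azide: three nitrogens joined by two double bonds, with the methyl group on N5, a formal positive charge on N4 and a formal negative charge on N3. The two carbons belong to a terminal alkyne: C7 carries the hydrogen, and C2, across the triple bond from it, carries a methylene group. That methylene carbon is attached to a cyclic acetal, a ring of five atoms with two oxygens, at the ring carbon between those oxygens. N5-C2 forms between the methyl-bearing nitrogen and the substituted alkyne carbon, and N3-C7 forms between the negatively charged end nitrogen and the hydrogen-bearing carbon. No bond breaks outright: the carbon-carbon triple bond and the two nitrogen-nitrogen double bonds give up their drawn multiplicity and remain as ring bonds. New in the product is a triazole ring, in which N5 stands next to C2 and N3 next to C7.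

52 reactions that we have computed ourselves make up a card (a summary in numbers, counted over reactions of one class) of this reaction's class: each is, as drawn, a 1,3-dipolar cycloaddition of an azide to an alkyne; these reactions all pair an azide with a terminal alkyne; where a reaction has more than one path, the card counts the one that bonds the substituted carbon of the alkyne to the substituted nitrogen of the azide. From member to member of the card the group on the azide's nitrogen and the group on the methylene carbon beside a terminal triple bond change; as drawn they differ in nothing else. Energies are electronic energies at ωB97M-V/def2-TZVP//B3LYP-D3(BJ)/def2-SVP in the gas phase; a barrier counts from the separated molecules. Eight of ten barriers of the card lie between 16.4 kcal/mol and 19.3 kcal/mol; the median is 18.0 kcal/mol. The card's test on itself: each member is left out in turn and given the median of the others; the mean absolute error is 1.1 kcal/mol, and 88% of the estimates lie within two kcal/mol. Without this reaction in the count the card's median, its estimate, is 18.0 kcal/mol. Computed, this reaction's barrier comes to 19.1 kcal/mol. Held against the range that eight in ten of the card's barriers fill, this barrier lies inside it. The estimate is 1.1 kcal/mol too low; this miss is about as large as the card's mean error, 1.1 kcal/mol. At the saddle point, eight of ten of the card's reactions show N5-C2 at 2.20 Å to 2.25 Å; estimate 2.23 Å, calculation 2.24 Å; eight of ten of the card's reactions show N3-C7 at 2.10 Å to 2.16 Å; estimate 2.12 Å, calculation 2.14 Å. Of the two forming bonds, estimate and calculation have the same one as the longer: N5-C2.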